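Let us put `C[C:6]1(C)[C:5](O)=[CH:1][C:8]1(N)N` on the board and read what sits on the four ring carbons. C6 is a saturated carbon with two methyl groups. C5 carries a hydroxyl group and is drawn with a double bond to C1, which has only a hydrogen. C8 is the other saturated carbon, and it carries two amino groups. The ring is four-membered, and the reacting atoms are exactly these four.

Now we set the product `C[C:6](C)=[C:5](O)[CH:1]=[C:8](N)N` beside it. The ring is gone. Between the two drawings C8-C6 breaks. C5-C6 rises to a double bond, C5-C1 drops to a single bond, and C8-C1 rises to a double bond. What we have in the product is an open chain of four carbons with two double bonds, the methyl groups at one terminus and the amino groups at the other.

What would one say with only the drawings in hand? The forecaster reasoned that the two amino groups should feed electron density into the developing pi system. It thought that their carbon would take on some cation-like character where the sigma bond loosens. The methyl groups were expected to give some further help, and the hydroxyl group was expected to support the conjugation of the opened chain. The forecaster concluded that the barrier should come out below that of a bare cyclobutene. For the geometry, the forecaster judged that the donors should make the breaking bond stretched at the saddle point but somewhat shorter than in an unsubstituted ring.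

We turn to the saddle point, where the reacting atoms form a ring of four. The calculation gives a C8-C6 distance of 2.26 Å at the transition state. On that distance: the forecast of 2.12 Å for C8-C6 was 0.14 Å too short, which counts as a hit.

How far has the ring bond come in electronic terms? A word on the bookkeeping: the bond orders are of Wiberg's kind, in the IAO basis and the charges are IAO charges, at B3LYP-D3(BJ)/def2-SVP on the data set's geometries. With that, the calculation gives C8-C6 with a bond order of 0.39 at the transition state, and C8-C6 has made 57% of its change in bond order. Around the rest of the ring it gives C5-C6 with a bond order of 1.23, C5-C1 with a bond order of 1.53 and C8-C1 with a bond order of 1.18. On where the saddle point stands between the two sides: this is a central transition state.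

What about the polarity across the parting carbons? At the two of them the calculation gives C8 with a charge of 0.27 e at the transition state and C6 with a charge of -0.11 e.

Now the energies, and we fix the convention: the level is B3LYP-D3/TZVP in the gas phase and the energies are given in electronic energy, unless something else is named; a barrier is counted from the reactant as the data set optimised it on its own. The RGD1 data set gives the energies, at B3LYP-D3/TZVP; ours, on the set's geometries, are the bond orders and charges, at B3LYP-D3(BJ)/def2-SVP; the set assigned the saddle point to this reaction with a trained classifier, and it reports no path followed from it at a DFT level. The data set lists this step in the opposite direction: the side told here as the reactant is the one that it lists as the product, and the barrier told here is counted from the data set's own energies of the saddle point and of that side.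

How high is the climb? The calculation gives a 21.3 kcal/mol barrier in electronic energy at B3LYP-D3/TZVP in the gas phase (above the reactant as the data set optimised it on its own). On the barrier: the blind forecast of 23.0 kcal/mol for the barrier in electronic energy at B3LYP-D3/TZVP in the gas phase (above the reactant as the data set optimised it on its own) was 1.7 kcal/mol too high, which counts as a hit.

How do the two sides compare? For ring against open chain the calculation gives a reaction energy in electronic energy at B3LYP-D3/TZVP in the gas phase (between the molecules of the two sides, each as the data set optimised it on its own) that comes to -23.4 kcal/mol. For the way back, closing the chain to the ring, it gives a reverse barrier in electronic energy at B3LYP-D3/TZVP in the gas phase (above the product as the data set optimised it on its own) that comes to 44.7 kcal/mol.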